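`CO[C:6]([CH:2]=[CH2:7])=[CH2:4].COC(=O)[CH:8]=[CH2:5]`

The question is how the barrier of this cycloaddition shifts when the group on C6 of the diene is varied, and which other quantity changes along with it.

Every diene carries its group on C6, an inner carbon of the chain. C6 is joined to the methylene end C4 and to C2, and C2 in turn bears the methylene end C7. The partner in all six members is `[CH2:5]=[CH:8]C(=O)OC`, whose ester group sits on C8, while C5 is its bare methylene end. The varied group thus stands on the carbon next to C4, and C6 itself is two bonds from C7. The ester group stands directly on C8, the atom that meets C4. Written out for the methoxy member, the reaction is `CO[C:6]([CH:2]=[CH2:7])=[CH2:4].COC(=O)[CH:8]=[CH2:5]>>COC(=O)[C@@H:8]1[CH2:4][C:6](OC)=[CH:2][CH2:7][CH2:5]1`.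

In every member two bonds form, C7-C5 and C4-C8. The reacting atoms make a ring of six atoms at the transition state. C2-C6 rises to a double bond. C7-C2 drops to a single bond, C6-C4 drops to a single bond and C5-C8 drops to a single bond. C6 forms no new bond of its own.

The members differ only in the group on C6: methoxy, ethyl, trifluoromethyl, methyl, chloro and fluoro. By the atom bound to C6 they fall into three sets. Ethyl, trifluoromethyl and methyl attach through carbon, methoxy attaches through oxygen, and chloro and fluoro attach through a halogen.

From the structures alone the forecaster reasoned that the barrier would be set mainly by how strongly the group on C6 would push electron density into the diene. The methoxy group was expected to be the strongest donor and to give the lowest barrier. Ethyl and methyl should come next as weak donors, with ethyl expected just below methyl. The chloro group was expected to stand above these two, since it should withdraw density and return some of it. The fluoro group was expected to stand above the chloro group, on the mistaken premise that its lone pairs donate poorly; fluorine is in fact a better π donor than chlorine. The trifluoromethyl group should withdraw strongly with no compensating donation, and the forecaster judged that it would give the highest barrier of all.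

For the energies that answer this, unless something else is named, an energy here is an electronic energy at ωB97M-V/def2-TZVP on geometries from B3LYP-D3(BJ)/def2-SVP in the gas phase, and a barrier is counted from the separated molecules. The blind forecast that the barriers would rise in the order the methoxy member, the ethyl member, the methyl member, the chloro member, the fluoro member and the trifluoromethyl member does not hold: in rising order of the barrier in electronic energy above the separated molecules at ωB97M-V/def2-TZVP//B3LYP-D3(BJ)/def2-SVP in the gas phase: the trifluoromethyl member, 14.5 kcal/mol; the ethyl member, 16.4 kcal/mol, and the chloro member, 17.0 kcal/mol, and the methyl member, 17.1 kcal/mol, about the same; the fluoro member, 18.2 kcal/mol; the methoxy member, 19.5 kcal/mol. The six barriers span a range of 5.0 kcal/mol between the lowest and the highest value of the barrier in electronic energy above the separated molecules at ωB97M-V/def2-TZVP//B3LYP-D3(BJ)/def2-SVP in the gas phase in the series. Beside that figure stands a range of 4.8 kcal/mol between the lowest and the highest value of the barrier in electronic energy above the separated molecules at B3LYP-D3(BJ)/def2-SVP in the gas phase in the series.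

Next comes the transition state itself, and for its bonds and atoms by bond order is meant the Wiberg bond order in the IAO basis, by charge the IAO charge, at B3LYP-D3(BJ)/def2-SVP. The transition state is early in all six members. Take the two new bonds in the methyl member: C7-C5 has made 43% of its change in bond order at the transition state of the methyl member, and C4-C8 has made 26% of its change in bond order. At the transition state of the methyl member, C4-C8 is less advanced than C7-C5. The ethyl member, with a second carbon in its group, comes next: C7-C5 has made 43% of its change in bond order at the transition state of the ethyl member, and C4-C8 has made 27% of its change in bond order. At the transition state of the ethyl member, C4-C8 is less advanced than C7-C5. With oxygen bound to C6, C7-C5 has made 44% of its change in bond order at the transition state of the methoxy member, and C4-C8 has made 28% of its change in bond order. With three fluorines on the carbon bound to C6, C7-C5 has made 38% of its change in bond order at the transition state of the trifluoromethyl member, and C4-C8 has made 27% of its change in bond order.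

The remaining atom to ask about is C4, the methylene end beside the varied group. At the transition state the calculation finds a charge of -0.33 e on C4 at the transition state of the methoxy member, a charge of -0.26 e on C4 at the transition state of the ethyl member and a charge of -0.25 e on C4 at the transition state of the trifluoromethyl member. The other three members have a charge of -0.26 e on C4 at the transition state of the methyl member, a charge of -0.27 e on C4 at the transition state of the chloro member and a charge of -0.31 e on C4 at the transition state of the fluoro member. Does the charge on C4 go along with the barrier?

Among the six members, in every pair that differs in both, the lower barrier in electronic energy above the separated molecules at ωB97M-V/def2-TZVP//B3LYP-D3(BJ)/def2-SVP in the gas phase goes with the less negative charge on C4 at the transition state; in four further pairs the barrier differs though that charge does not.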